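The sulfine `CCC/[CH:5]=[S+:6]/[O-:4]` carries a propyl group and one hydrogen on C5, and this carbon is doubly bonded to S6. S6 bears a formal positive charge and is singly bonded to O4, which bears a formal negative charge. The alkyne `[CH:9]#[C:1]C(C)(C)C` has a tert-butyl group on C1 and one hydrogen on C9, and these two carbons share the triple bond. The reaction as drawn is `CCC/[CH:5]=[S+:6]/[O-:4].CC(C)(C)[C:1]#[CH:9]>>CCC[C@H:5]1[S:6][O:4][C:1](C(C)(C)C)=[CH:9]1`. The step drawn here, read from left to right, is a 1,3-dipolar cycloaddition of a sulfine (a thiocarbonyl oxide) to an alkyne.

Five atoms react: C5, S6 and O4 of the sulfine, and C1 and C9 of the alkyne. Within the sulfine, C5 and O4 are the two ends of a three-atom chain, with S6 at its centre. These two ends are the atoms that gain bonds to the alkyne. The propyl-bearing C5 pairs with the hydrogen-bearing C9, and the new bond C5-C9 forms. O4 pairs with C1, the carbon that bears the tert-butyl group, and the new bond O4-C1 forms. Two bonds form in this step, and no bond is drawn as breaking. C5-S6 drops to a single bond. The triple bond C9-C1 becomes a double bond. At the saddle point, the reacting atoms form a ring of five atoms.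

The product `CCC[C@@H:5]1[CH:9]=[C:1](C(C)(C)C)[O:4][S:6]1` is a five-membered ring in which sulfur and oxygen are neighbours, and it carries no formal charges. C5 is now a stereocentre, bearing the propyl group, one hydrogen, S6 and C9. C1 now bears O4 beside its tert-butyl group.

In this class two molecules meet at the saddle point; level, geometries and harmonic frequencies: B3LYP-D3(BJ)/def2-SVP, gas phase; both barriers count from the separated molecules. Vibrations keep half a quantum each even at absolute zero: the zero-point energy; its change on the way to the saddle point goes into the barrier. 8.8 kcal/mol in electronic energy, 9.7 kcal/mol with zero-point energy: a correction of +0.9 kcal/mol. 615 reactions of the class are counted: their median correction is +1.0 kcal/mol, and four of five run from +0.7 kcal/mol to +1.3 kcal/mol. For a further reaction of the class: its electronic barrier plus 1.0 kcal/mol, margin 0.3 kcal/mol: enough in at least four of five counted reactions. For this reaction the sum is 9.8 kcal/mol, the computed barrier 9.7 kcal/mol: a gap of 0.1 kcal/mol, inside the margin. The def2-SVP basis is too small for the bonds of oxidised sulfur. On the same geometries the more reliable ωB97M-V/def2-TZVP gives this step an electronic barrier of 19.7 kcal/mol.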